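Student: If a paper quotes a barrier for this rearrangement, how far does that number move when the level of theory changes?

Tutor: Let us start from the structures. The reactant is `C[O:7][CH:4](N)C[N:5]=[CH2:2]`. C4 carries an amino group, a hydrogen and the methoxy oxygen O7, and a methylene group links it to the imine nitrogen N5. N5 is doubly bonded to the terminal methylene carbon C2. The product is `C[O:7][CH2:2][N:5]1C[CH:4]1N`. There N5 sits in a three-membered ring with C4 and the linking methylene carbon, and O7 with its methyl group stands on C2.

So the bookkeeping is this. C4-N5 forms, and that closes the small ring of the product. C2-O7 forms, while C4-O7 breaks, so the methoxy group passes from one carbon to the other. C2-N5 drops to a single bond. At the saddle point the four reacting atoms C2, N5, C4 and O7 make up a ring of four atoms.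

The saddle point and the minima on both sides were optimised at B3LYP-D3(BJ)/def2-SVP; every other level is a single point on those structures. Two questions are open. How high is the climb at the geometry's own level, and what do the other two levels make of it? And what is the energy from end to end?

A word on conventions: energies are given in electronic energy at B3LYP-D3(BJ)/def2-SVP in the gas phase, unless something else is named, and a barrier is counted from the minimum at the reactant end of the path.

For the barriers, the calculation gives this answer: keeping the structures of the saddle point and of the minima on both sides as B3LYP-D3(BJ)/def2-SVP gave them, the barrier in electronic energy above the minimum at the reactant end of the path in the gas phase is 50.9 kcal/mol at B3LYP-D3(BJ)/def2-SVP, 51.9 kcal/mol at B3LYP/def2-SVP and 51.9 kcal/mol at ωB97M-V/def2-TZVP.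

Now the energy between the two ends. At the geometry's own level the calculation gives a reaction energy in electronic energy between the minima at the two ends of the path at B3LYP-D3(BJ)/def2-SVP in the gas phase that comes to 13.4 kcal/mol. Leaving out the D3(BJ) term, it gives a reaction energy in electronic energy between the minima at the two ends of the path at B3LYP/def2-SVP//B3LYP-D3(BJ)/def2-SVP in the gas phase that comes to 12.1 kcal/mol. The third level gives a reaction energy in electronic energy between the minima at the two ends of the path at ωB97M-V/def2-TZVP//B3LYP-D3(BJ)/def2-SVP in the gas phase that comes to 11.3 kcal/mol.

Back to your question about the shift: set against B3LYP-D3(BJ)/def2-SVP, ωB97M-V/def2-TZVP//B3LYP-D3(BJ)/def2-SVP moves the barrier, counted from the minimum at the reactant end of the path, by 1.0 kcal/mol, which counts as about the same, both in electronic energy in the gas phase.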